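`CC(C)(C)O[C:9]1=[C:8](F)[C:2](=[O:10])[C:1](=[O:3])[O:5]1>>CC(C)(C)O[C:9]([C:8](F)=[C:2]=[O:10])=[O:5].[C-:1]#[O+:3]`

`Fc1ccc([C:9]2=[C:8](F)[C:2](=[O:10])[C:1](=[O:3])[O:5]2)cc1>>[O+:3]#[C-:1].Fc1ccc([C:9](=[O:5])[C:8](F)=[C:2]=[O:10])cc1`

Taken from left to right as drawn, the one reaction is a loss of carbon monoxide from a furan-2,3-dione to an alpha-oxoketene and so is the other.

The single change between the two structures is the group on C9: a tert-butoxy group in the tert-butoxy member, a 4-fluorophenyl group in the 4-fluorophenyl member. The left-hand side of each reaction holds one molecule, a five-membered ring of C9, C8, C2, C1 and O5, in which C8 bears fluorine, C2 bears O10 and C1 bears O3. The right-hand side holds two molecules: carbon monoxide, made up of C1 and O3, and an open chain in which C9 bears O5 and C8 links C9 to C2, with O10 at the end of the chain. Two bonds break, O5-C1 and C1-C2. No bond appears between atoms that are unconnected on the left-hand side. O5-C9 rises to a double bond, C2-C8 rises to a double bond, C1-O3 rises to a triple bond, and C8-C9 drops to a single bond. The tert-butoxy group is joined to C9 through its oxygen atom, the 4-fluorophenyl group through a ring carbon atom. On both sides of each reaction the group sits on C9, an atom of O5-C9 and C8-C9. On the left-hand side, C9 stands next to O5, one end of the breaking O5-C1 bond. The fluorine of the 4-fluorophenyl group lies para to C9.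

A reaction energy is, for both members, the difference between the separate, relaxed molecules of the two sides, left-hand side subtracted from right-hand side; a difference of 1.0 kcal/mol or less is too close to call; above that, the lower reaction energy is the more negative or less positive one; neither the kind of energy nor the medium changes: each number is an electronic reaction energy in the gas phase; reactants and products keep the structures optimised at B3LYP-D3(BJ)/def2-SVP, at whichever level their energy is computed.

The tert-butoxy member's reaction energy at B3LYP-D3(BJ)/def2-SVP amounts to 15.9 kcal/mol, the 4-fluorophenyl member's to 31.2 kcal/mol: a difference of 15.3 kcal/mol, and the tert-butoxy member lies lower.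

At B3LYP-D3(BJ)/def2-TZVP the tert-butoxy member shows a reaction energy of 10.4 kcal/mol, the 4-fluorophenyl member one of 25.1 kcal/mol: the tert-butoxy member is lower in reaction energy by 14.7 kcal/mol.

Subtracting the tert-butoxy member's reaction energy from the 4-fluorophenyl member's gives the energy of a formal exchange: the 4-fluorophenyl member's reaction forwards, the tert-butoxy member's backwards.

Putting B3LYP-D3(BJ)/def2-TZVP in place of B3LYP-D3(BJ)/def2-SVP shifts the tert-butoxy member's reaction energy by -5.5 kcal/mol and the 4-fluorophenyl member's by -6.1 kcal/mol; the difference between the two changes by 0.6 kcal/mol, from +15.3 kcal/mol to +14.7 kcal/mol.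

For 345 pairs from 238 reactions of the class, by size, reaction energies shift by 6.5 kcal/mol in the median and differences change by 0.3 kcal/mol; eight in ten differences change by no more than 0.7 kcal/mol; of 200 pairs with a lower member at B3LYP-D3(BJ)/def2-SVP, that member is still the lower at B3LYP-D3(BJ)/def2-TZVP in 190, the other one in none, and the call is too close in 10; that count includes this pair.

For one more pair from the class, the difference at B3LYP-D3(BJ)/def2-TZVP can be put equal to the one at B3LYP-D3(BJ)/def2-SVP, a rule that is off by 0.7 kcal/mol or less eight times out of ten; the ranking is kept in 190 of 200 ranked pairs; the 0.3 kcal/mol of a difference compares with 6.5 kcal/mol for a reaction energy on its own: at least double; what is measured is the change of level, not the error of either level.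

Carried over unchanged, this pair's difference would be off by 0.6 kcal/mol, within the 0.7 kcal/mol allowed; the ranking is the same both times: the tert-butoxy member lies lower at B3LYP-D3(BJ)/def2-SVP and at B3LYP-D3(BJ)/def2-TZVP.

How often such an estimate holds was counted on some computed cases of the class; for further cases it may hold less often.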